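`[CH:9]#[N+:1][NH-:8].COC(=O)O[CH:6]=[C:4](C)C`

Two methyl groups sit on C4 in both alkenes, and both alkenes meet the same partner, `C#[N+][NH-]`. The reactions are drawn as `[CH:9]#[N+:1][NH-:8].COC(=O)O[CH:6]=[C:4](C)C>>COC(=O)O[C@@H:6]1[CH:9]=[N:1][NH:8][C:4]1(C)C` for the methoxycarbonyloxy member and `[CH:9]#[N+:1][NH-:8].C[C:4](C)=[CH:6]CC#N>>C[C:4]1(C)[NH:8][N:1]=[CH:9][C@@H:6]1CC#N` for the cyanomethyl member. In each, C9-C6 and N8-C4 form, C6-C4 drops to a single bond, C9-N1 drops to a double bond, and a ring of five atoms closes. The one difference sits on C6, an atom that gains a bond. One member has a carbonate oxygen joined directly to C6; the other has a methylene carrying a cyano group.

What should this change do to the barrier? The forecaster reasoned that a cyano group one carbon removed from the alkene would act only inductively. It reasoned that this double bond would stay close to neutral, and that electronic preference would send C9 to C6. The forecaster thought that the slimmer N8 end would also suit C4 with its two methyl groups. The forecaster reasoned that an oxygen joined directly to C6 would leave the other alkene electron-rich. It expected the electronic preference there to be C9 bonding to C4, against the path drawn. It expected that mismatch to give the methoxycarbonyloxy member the higher barrier, and it guessed a size for the gap.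

What follows is electronic energy at ωB97M-V/def2-TZVP on geometries from B3LYP-D3(BJ)/def2-SVP in the gas phase, with each barrier counted from the separated molecules, wherever nothing else is named. On the order of the two barriers, the blind forecast that the cyanomethyl member would have the lower barrier holds: the barrier in electronic energy above the separated molecules at ωB97M-V/def2-TZVP//B3LYP-D3(BJ)/def2-SVP in the gas phase for the cyanomethyl member, 8.5 kcal/mol, is lower than that for the methoxycarbonyloxy member, 9.6 kcal/mol. The blind forecast of 2.5 kcal/mol for the gap by which the cyanomethyl member would lie below the other, both barriers taken in electronic energy above the separated molecules at ωB97M-V/def2-TZVP//B3LYP-D3(BJ)/def2-SVP in the gas phase, came out 1.4 kcal/mol too large, which counts as a hit. In the calculation, the barrier in electronic energy above the separated molecules at ωB97M-V/def2-TZVP//B3LYP-D3(BJ)/def2-SVP in the gas phase of the methoxycarbonyloxy member lies 1.1 kcal/mol above that of the cyanomethyl member.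

How do the two transition states compare at the reacting atoms? By bond order is meant the Wiberg bond order in the IAO basis, by charge the IAO charge, at B3LYP-D3(BJ)/def2-SVP. The transition state is early in both members. The changed group stands on C6, the atom to look at next. On that atom, the charge on C6 at the transition state of the cyanomethyl member, -0.17 e, is more negative than that at the transition state of the methoxycarbonyloxy member, 0.01 e.

How evenly do the two forming bonds, C9-C6 and N8-C4, change? The synchronicity at the transition state of the cyanomethyl member, 0.90, is larger than that at the transition state of the methoxycarbonyloxy member, 0.84. Across the remaining measures, the two members are about the same in the mean share of their change in bond order that the two forming bonds have made, the charge on C9, the charge on N8 and the charge on C4, all at the transition state.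

Where does each step end? With the ring closed, the reaction energy in electronic energy between the separate, relaxed molecules of the two sides at ωB97M-V/def2-TZVP//B3LYP-D3(BJ)/def2-SVP in the gas phase for the methoxycarbonyloxy member, -67.4 kcal/mol, is higher than that for the cyanomethyl member, -68.9 kcal/mol.

The last question is how the barriers look at the level that supplied the geometries. There, the barrier in electronic energy above the separated molecules at B3LYP-D3(BJ)/def2-SVP in the gas phase for the methoxycarbonyloxy member, 6.2 kcal/mol, is higher than that for the cyanomethyl member, 4.7 kcal/mol.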